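The structures of `C[C:3](=[O:2])/[CH:5]=[C:4](/c1ccco1)[CH3:8]>>C/[C:3]([OH:2])=[CH:5]/[C:4](c1ccco1)=[CH2:8]` place a methyl group and the carbonyl oxygen O2 on C3, one hydrogen on C5, and a furan ring and the methyl carbon C8 on C4. The furan ring is joined to C4 through the ring carbon next to its oxygen. In the reactant, an enone, C5 is linked to C3 by a single bond and to C4 by a double bond. As drawn, from left to right, this step is a [1,5] sigmatropic shift of hydrogen from a methyl group, cis to the carbonyl group, to the oxygen of an enone or enal, giving a dienol. The hydrogen that moves is H8, one of the three on C8, and the carbons between its old and new positions are C4, C5 and C3. The H8-C8 bond breaks and the H8-O2 bond forms. C8-C4 rises to a double bond, and C5-C3 rises to a double bond. C4-C5 drops to a single bond, and C3-O2 drops to a single bond. In the dienol, C3 bears a hydroxyl group, and C8 is a methylene end with two hydrogens. Barriers from the reactant at its lowest located minimum, in electronic energy, in the gas phase, on geometries optimised at B3LYP-D3(BJ)/def2-SVP. This step's barrier reads 29.7 kcal/mol at M06-2X/def2-TZVP and 30.1 kcal/mol at ωB97M-V/def2-TZVP, a move by +0.4 kcal/mol. Computed alike, 225 steps of its class show a median move of +0.5 kcal/mol; eight of ten of those steps lie between +0.2 kcal/mol and +0.8 kcal/mol: this step lies inside that span. For a next step of this class computed alike, add the class's median to its barrier at M06-2X/def2-TZVP and allow 0.3 kcal/mol either way for the barrier at ωB97M-V/def2-TZVP: it held in eight of ten or more of these steps. The bare distance between this step's two barriers is 0.4 kcal/mol; the sum with the median is 30.2 kcal/mol, 0.1 kcal/mol the distance left: within the allowance. This step is one of the 225 steps counted.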